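Which groups sit on or next to the reacting atoms of `COc1cccc([C:6](=[O:9])[CH:10]=[C:3]=[O:1])c1.FC(F)(F)[CH:5]=[O:4]>>COc1cccc([C:6]2=[CH:10][C:3](=[O:1])[O:4][C@H:5](C(F)(F)F)[O:9]2)c1`?

The step drawn here, read from left to right, is a [4+2] cycloaddition of an alpha-oxoketene with a carbonyl compound to a 1,3-dioxin-4-one.

What does the first molecule bring? In `COc1cccc([C:6](=[O:9])[CH:10]=[C:3]=[O:1])c1`, C6 is a ketone carbon: it is doubly bonded to O9 and carries a phenyl ring with a methoxy group in the meta position. C6 is also singly bonded to C10. C10 bears one hydrogen and is doubly bonded to C3, and C3 is doubly bonded to O1; these two double bonds make up the ketene.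

What does the second molecule bring? In `[O:4]=[CH:5]C(F)(F)F`, the aldehyde carbon C5 bears one hydrogen and a trifluoromethyl group, and it is doubly bonded to O4.

Which new bonds join the two molecules? Two bonds form. In O9-C5, the ketone oxygen bonds to the aldehyde carbon, and in C3-O4, the aldehyde oxygen bonds to the ketene carbon.

Which of the existing bonds change? O9-C6 drops to a single bond, as do C5-O4 and C10-C3. C6-C10 rises to a double bond. C3-O1 is drawn as a double bond on both sides of the reaction.

What is new in the product? The molecule `COc1cccc([C:6]2=[CH:10][C:3](=[O:1])[O:4][C@H:5](C(F)(F)F)[O:9]2)c1` holds a new six-membered ring of four carbons and two oxygens. C5 now bears its hydrogen, its trifluoromethyl group and the ring oxygens O4 and O9, and it is drawn as a stereocentre. C3 is now a ring carbonyl carbon bonded to O4, and C6 bears O9 and its phenyl ring.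

The geometries come from B3LYP-D3(BJ)/def2-SVP; the barriers, electronic energies in the gas phase, count from the complex of the two partners. Counted from the separated molecules this step's barrier at B3LYP/def2-SVP is 1.9 kcal/mol: the two first bind to a complex 4.9 kcal/mol below them, and it is from that complex that the climb to the saddle point starts; so the barriers here count from it. The depth of the complex is no sharp number here: in a double-zeta basis close partners borrow each other's basis functions, and that lowers both the complex and the transition state by a few kcal/mol against the separated molecules.

Between B3LYP/def2-SVP and B3LYP-D3(BJ)/def2-SVP this step's barrier moves by +0.3 kcal/mol: from 6.8 kcal/mol to 7.1 kcal/mol. For that change the class's median is -0.7 kcal/mol over 248 steps computed alike; eight of ten lie between -1.7 kcal/mol and +1.4 kcal/mol; this step lies inside that span. A next step of this class computed alike: its barrier at B3LYP/def2-SVP plus the class's median, give or take 2.1 kcal/mol, is what to expect at B3LYP-D3(BJ)/def2-SVP: it held in eight of ten or more of these steps. This step's own sum, 6.1 kcal/mol, misses its barrier at B3LYP-D3(BJ)/def2-SVP by 1.0 kcal/mol: within the allowance; without the median added the miss is 0.3 kcal/mol; this step is one of the 248 steps counted.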